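I start at the reactant end. I write the step down as drawn: `COC(C[C:7]#[CH:2])OC.C[S:5][OH:1]>>COC(C[C:7](=[CH2:2])[S@:5](C)=[O:1])OC`. One partner is `C#CCC(OC)OC`. The other is `C[S:5][OH:1]`. I take the atoms one at a time.

I read the alkyne. C2 is its terminal carbon and carries one hydrogen. C7 is its inner carbon and carries a methylene group, and that methylene group leads to a carbon with two methoxy groups. I read the other partner. S5 carries a methyl group and O1. O1 carries H1. S5 has no bond to C7 on the left. H1 has no bond to C2 on the left.

Now the right-hand side, `[CH2:2]=[C:7](CC(OC)OC)[S@:5](C)=[O:1]`. C7 is bonded to S5. C2 carries the former H1 and its own hydrogen. S5 keeps its methyl group and is doubly bonded to O1. C2-C7 is drawn triple on the left and double on the right. The carbon with the two methoxy groups stays as drawn on both sides.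

I count the changes. C2-H1 forms. C7-S5 forms. O1-H1 breaks. Two bonds form and one breaks. Five atoms carry these changes: C2, C7, S5, O1 and H1.

The step drawn here, read from left to right, is a syn addition of a sulfenic acid to an alkyne over five centres, giving the vinyl sulfoxide.

I need my terms fixed now. Here the level is B3LYP-D3(BJ)/def2-SVP in the gas phase, energies are told in electronic energy and a barrier is measured from the complex of the two partners, save where something else is named. By bond order is meant the Wiberg bond order in the IAO basis.

H1 and S5 are the atoms I watch. The point at 25% of the stretch of the path in which the bonds change has an electronic energy at B3LYP-D3(BJ)/def2-SVP in the gas phase of 11.7 kcal/mol above the complex of the two partners, with 1.77 Å for C2-H1 (bond order 0.11), 2.62 Å for C7-S5 (0.13), 1.00 Å for O1-H1 (0.75).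

How far along the stretch does the transition state lie? The transition state lies at 52% of the stretch of the path in which the bonds change. Judged by how far the bond changes have come, the transition state is early.

How high does it stand? That saddle point carries a 16.9 kcal/mol barrier above the complex of the two partners, in electronic energy at B3LYP-D3(BJ)/def2-SVP in the gas phase. The same saddle point carries a 19.8 kcal/mol barrier above the complex of the two partners, in electronic energy at ωB97M-V/def2-TZVP//B3LYP-D3(BJ)/def2-SVP in the gas phase.

Now I turn to H1 itself. Do O1-H1 and C2-H1 change one after the other, or in one motion? Along the path O1-H1 and C2-H1 change together. The path has a single stage.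

At the transition state, which of O1-H1 and C2-H1 stands further along? At the transition state, O1-H1 and C2-H1 are about equally far along.

Then I look at O1 and H1 once more. The point at 98% of the stretch of the path in which the bonds change has an electronic energy at B3LYP-D3(BJ)/def2-SVP in the gas phase of 9.7 kcal/mol below the complex of the two partners, with 1.10 Å for C2-H1 (bond order 0.89), 2.02 Å for C7-S5 (0.75), 1.97 Å for O1-H1 (0.05). From the point at 98% of that stretch the energy has 7.3 kcal/mol yet to fall to the minimum at the product end of the path. The whole step has a -17.0 kcal/mol reaction energy between the minima at the two ends of the path, in electronic energy at B3LYP-D3(BJ)/def2-SVP in the gas phase.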